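The question: what barriers do the four paths from `C=C/C=C\OC(C)=O` and `O=C/C=C/Cl` have, and what distinguishes their transition states?

In the diene `CC(=O)O/[CH:2]=[CH:3]\[CH:9]=[CH2:1]` the acetoxy group sits on C2, at one end of the chain C2, C3, C9, C1, and the other end, C1, is a methylene carbon. In `O=C/[CH:5]=[CH:4]/Cl` the aldehyde group sits on C5 and the chlorine on C4, the two carbons of its double bond. C1 and C2 must each bond to one of these two carbons, and this can happen in two ways. In the ortho pairing C1-C4 and C2-C5 form, as in `CC(=O)O/[CH:2]=[CH:3]\[CH:9]=[CH2:1].O=C/[CH:5]=[CH:4]/Cl>>CC(=O)O[C@H:2]1[CH:3]=[CH:9][CH2:1][C@H:4](Cl)[C@H:5]1C=O`, and the acetoxy and aldehyde groups end up on neighbouring ring carbons. In the meta pairing C1-C5 and C2-C4 form, as in `CC(=O)O/[CH:2]=[CH:3]\[CH:9]=[CH2:1].O=C/[CH:5]=[CH:4]/Cl>>CC(=O)O[C@H:2]1[CH:3]=[CH:9][CH2:1][C@H:5](C=O)[C@H:4]1Cl`, and the chlorine and acetoxy groups end up on neighbouring ring carbons. Each pairing comes in an endo and an exo form, which gives the paths their names: endo meta, exo ortho, endo ortho and exo meta. Their products are `CC(=O)O[C@H:2]1[CH:3]=[CH:9][CH2:1][C@H:5](C=O)[C@H:4]1Cl`, `CC(=O)O[C@H:2]1[CH:3]=[CH:9][CH2:1][C@H:4](Cl)[C@H:5]1C=O`, `CC(=O)O[C@@H:2]1[CH:3]=[CH:9][CH2:1][C@H:4](Cl)[C@H:5]1C=O` and `CC(=O)O[C@H:2]1[CH:3]=[CH:9][CH2:1][C@@H:5](C=O)[C@@H:4]1Cl`. On every path the reacting atoms form a ring of six atoms at the transition state, and the carbonyl of the aldehyde group is s-cis to the reacting C4-C5 double bond. C9-C3 rises to a double bond, while C1-C9, C3-C2 and C4-C5 drop to a single bond.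

The forecaster reasoned that the oxygen of the acetoxy group would build up electron density at C1. It reasoned that the aldehyde group would leave C4 as the most electron-poor site. The forecaster judged that the ortho pairing would match these two sites best. It thought that the meta pairing would mismatch them and that this would cost barrier height. The forecaster expected that within each pairing the endo form would gain from an interaction between the carbonyl carbon of the aldehyde group and the diene. It thought that the exo form would lose that gain. The forecaster expected that the barriers would rise from endo ortho through exo ortho and endo meta to exo meta.

Barriers are counted from the separated molecules; unless something else is named they are given in electronic energy, in the gas phase, at ωB97M-V/def2-TZVP//B3LYP-D3(BJ)/def2-SVP. The blind forecast that the barriers would rise in the order the endo ortho path, the exo ortho path, the endo meta path and the exo meta path does not hold: in rising order of the barrier in electronic energy above the separated molecules at ωB97M-V/def2-TZVP//B3LYP-D3(BJ)/def2-SVP in the gas phase: the endo ortho path, 18.9 kcal/mol, and the exo meta path, 19.2 kcal/mol, and the exo ortho path, 19.6 kcal/mol, about the same; the endo meta path, 22.4 kcal/mol.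

Now to the transition states. The bond orders are of Wiberg's kind, in the IAO basis and the charges are IAO charges, at B3LYP-D3(BJ)/def2-SVP. The transition state is early in all four paths. Each new bond can then be followed in turn.

Start with C1-C5 and C2-C4: C1-C5 has covered 33% of the way to its product bond order at the transition state of the endo meta path, and C2-C4 has covered 42% of the way to its product bond order. The ortho bonds come next, in the exo form: C1-C4 has covered 52% of the way to its product bond order at the transition state of the exo ortho path, and C2-C5 has covered 17% of the way to its product bond order. At the transition state of the exo ortho path, C1-C4 is further along than C2-C5. The same two bonds appear in the endo form, where C1-C4 has covered 49% of the way to its product bond order at the transition state of the endo ortho path, and C2-C5 has covered 24% of the way to its product bond order. At the transition state of the endo ortho path, C1-C4 is further along than C2-C5. The meta bonds return in the exo form: C1-C5 has covered 30% of the way to its product bond order at the transition state of the exo meta path, and C2-C4 has covered 43% of the way to its product bond order.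

The two carbons of the former double bond can be compared in the same sequence. The calculation places a charge of -0.19 e on C5 at the transition state of the endo meta path beside a charge of -0.14 e on C4. Next comes a charge of -0.08 e on C4 at the transition state of the exo ortho path, with a charge of -0.23 e on C5. Then stand a charge of -0.10 e on C4 at the transition state of the endo ortho path and a charge of -0.22 e on C5. The remaining pair is a charge of -0.20 e on C5 at the transition state of the exo meta path and a charge of -0.12 e on C4.

On the side of the products, in rising order of the reaction energy in electronic energy between the separate, relaxed molecules of the two sides at ωB97M-V/def2-TZVP//B3LYP-D3(BJ)/def2-SVP in the gas phase: the exo meta path, -46.1 kcal/mol, and the endo ortho path, -45.8 kcal/mol, and the exo ortho path, -45.8 kcal/mol, and the endo meta path, -45.1 kcal/mol, about the same.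

Back at the transition states, the series shows a range of 3.5 kcal/mol between the lowest and the highest value of the barrier in electronic energy above the separated molecules at ωB97M-V/def2-TZVP//B3LYP-D3(BJ)/def2-SVP in the gas phase in the series. Three gaps can be read against the endo ortho path. Within the two endo forms, the barrier in electronic energy above the separated molecules at ωB97M-V/def2-TZVP//B3LYP-D3(BJ)/def2-SVP in the gas phase of the endo ortho path lies 3.5 kcal/mol below that of the endo meta path. Within the ortho pairing, the barrier in electronic energy above the separated molecules at ωB97M-V/def2-TZVP//B3LYP-D3(BJ)/def2-SVP in the gas phase of the endo ortho path and that of the exo ortho path lie 0.7 kcal/mol apart, which counts as about the same. Across the two pairings, the barrier in electronic energy above the separated molecules at ωB97M-V/def2-TZVP//B3LYP-D3(BJ)/def2-SVP in the gas phase of the endo ortho path and that of the exo meta path lie 0.3 kcal/mol apart, which counts as about the same. The endo ortho path and the exo meta path lie too close to name a winner.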